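The ring in which the bonds change is the place to begin, and it has to be read from the reaction as drawn: `C1CC1[C:3]([CH:8]=[CH2:1])=[CH2:9].CO/[CH:6]=[CH:4]/C#N>>CO[C@@H:6]1[CH2:1][CH:8]=[C:3](C2CC2)[CH2:9][C@H:4]1C#N`. Trace the labels. C1 and C9 are the two methylene ends of `[CH2:1]=[CH:8][C:3](=[CH2:9])C1CC1`, joined through C8 and C3, and C3 carries the cyclopropyl group. In `CO/[CH:6]=[CH:4]/C#N`, C6 carries the methoxy group and C4 the cyano group. C1-C6 forms, and C9-C4 forms. C1-C8 drops to a single bond, C3-C9 drops to a single bond, and C6-C4 drops to a single bond, while C8-C3 rises to a double bond. As drawn, from left to right, this step is a Diels-Alder reaction. At the saddle point the reacting atoms C1, C8, C3, C9, C4 and C6 form a ring of six atoms, and the shape is exo, with the cyano group as the reference.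

What has to be known next is where the structures came from. The saddle point and the minima on both sides were optimised at B3LYP-D3(BJ)/def2-SVP, and every other level here is a single point on those structures. Here the level is B3LYP-D3(BJ)/def2-SVP in the gas phase, energies are told in electronic energy and a barrier is measured from the separated molecules, save where something else is named. How far does the barrier of this one saddle point depend on the level? What does a new basis set do to it, and what does a new functional do? And what becomes of the reaction energy?

Take the shifts before the barriers themselves. With the basis set held fixed, from B3LYP-D3(BJ)/def2-SVP to B3LYP/def2-SVP//B3LYP-D3(BJ)/def2-SVP the barrier, counted from the separated molecules, rises by 10.9 kcal/mol; both barriers are in electronic energy in the gas phase. What of a new basis set? From B3LYP-D3(BJ)/def2-SVP to B3LYP-D3(BJ)/6-31G(d)//B3LYP-D3(BJ)/def2-SVP the barrier, counted from the separated molecules, moves by 0.8 kcal/mol: the two values count as about the same; both barriers are in electronic energy in the gas phase. And a new functional with a new basis set? From B3LYP-D3(BJ)/def2-SVP to PBE0-D3(BJ)/def2-TZVP//B3LYP-D3(BJ)/def2-SVP the barrier, counted from the separated molecules, moves by 0.4 kcal/mol: the two values count as about the same; both barriers are in electronic energy in the gas phase.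

A shift is a difference, and a difference leaves the values themselves unstated. So what are they? At the level of the geometry the calculation finds a barrier that comes to 19.1 kcal/mol above the separated molecules, in electronic energy at B3LYP-D3(BJ)/def2-SVP in the gas phase. The single points come in the order of the shifts, and the opening one is a barrier that comes to 30.0 kcal/mol above the separated molecules, in electronic energy at B3LYP/def2-SVP//B3LYP-D3(BJ)/def2-SVP in the gas phase. Next in that order stands a barrier that comes to 18.3 kcal/mol above the separated molecules, in electronic energy at B3LYP-D3(BJ)/6-31G(d)//B3LYP-D3(BJ)/def2-SVP in the gas phase. The order closes with a barrier that comes to 19.5 kcal/mol above the separated molecules, in electronic energy at PBE0-D3(BJ)/def2-TZVP//B3LYP-D3(BJ)/def2-SVP in the gas phase.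

One question remains: the two sides of the reaction, each relaxed and apart. What lies between them at each level? The level of the geometry assigns the step a -39.6 kcal/mol reaction energy between the separate, relaxed molecules of the two sides, in electronic energy at B3LYP-D3(BJ)/def2-SVP in the gas phase. Taken in the order of the barriers, the single points begin with a -31.6 kcal/mol reaction energy between the separate, relaxed molecules of the two sides, in electronic energy at B3LYP/def2-SVP//B3LYP-D3(BJ)/def2-SVP in the gas phase. Then comes a -39.8 kcal/mol reaction energy between the separate, relaxed molecules of the two sides, in electronic energy at B3LYP-D3(BJ)/6-31G(d)//B3LYP-D3(BJ)/def2-SVP in the gas phase. Last stands a -43.7 kcal/mol reaction energy between the separate, relaxed molecules of the two sides, in electronic energy at PBE0-D3(BJ)/def2-TZVP//B3LYP-D3(BJ)/def2-SVP in the gas phase.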